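`C[C:4](=[O:10])[C:2](c1ccncc1)=[C:7]=[O:8].C[C:9](C(F)(F)F)=[O:1]>>C[C:4]1=[C:2](c2ccncc2)[C:7](=[O:8])[O:1][C@@:9](C)(C(F)(F)F)[O:10]1`

`C[C:4](=[O:10])[C:2](CC#N)=[C:7]=[O:8].C[C:9](C(F)(F)F)=[O:1]>>C[C:4]1=[C:2](CC#N)[C:7](=[O:8])[O:1][C@@:9](C)(C(F)(F)F)[O:10]1`

The two reactions shown share their class: either one, taken from left to right as drawn, is a [4+2] cycloaddition of an alpha-oxoketene with a carbonyl compound to a 1,3-dioxin-4-one.

In both reactions the left-hand side holds the same ketone, with a methyl group and a trifluoromethyl group on its carbonyl carbon C9, whose oxygen is O1. Beside it stands an alpha-oxoketene: the acetyl carbon C4, with its oxygen O10, is attached to C2, and C2 starts the ketene chain C2, C7, O8. The right-hand side of each reaction is a single molecule with one new six-membered ring. That ring runs through C4, C2, C7, O1, C9 and O10. Two new bonds close it: O10-C9 forms between the acetyl oxygen and the ketone carbon, and C7-O1 forms between the ketene carbon and the ketone oxygen. No pair of atoms bonded on the left-hand side comes apart on the right-hand side. O10-C4 drops to a single bond, C2-C7 drops to a single bond, and C9-O1 drops to a single bond, while C4-C2 rises to a double bond.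

The one group changed from member to member stands on C2. In the 4-pyridyl member it is a pyridine ring, joined to C2 through the ring carbon opposite its nitrogen. In the cyanomethyl member it is a methylene carbon joined to C2 and bearing the cyano group. On the left-hand side the group therefore sits directly on an atom whose bonds change. On the right-hand side it remains on C2, now a ring atom with C4 and C7 as neighbours, and C7 is one end of the new bond C7-O1.

One definition serves both members: right-hand side less left-hand side, taken between the separate, relaxed molecules of the two sides; lower means further towards the negative; at 1.0 kcal/mol or less apart, two reaction energies are too close to call; reactants and products keep the structures optimised at B3LYP-D3(BJ)/def2-SVP, at whichever level their energy is computed; the four reaction energies are electronic energies, computed for the gas phase.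

At B3LYP/def2-SVP the reaction energy of the 4-pyridyl member is -26.3 kcal/mol and that of the cyanomethyl member -27.3 kcal/mol: a difference of 1.0 kcal/mol, too close to call.

The 4-pyridyl member has a reaction energy of -33.8 kcal/mol at B3LYP-D3(BJ)/def2-SVP, the cyanomethyl member one of -34.9 kcal/mol: the cyanomethyl member is lower in reaction energy by 1.1 kcal/mol.

On paper, the cyanomethyl member's reaction forwards and the 4-pyridyl member's backwards add up to an exchange, whose energy is the cyanomethyl member's reaction energy less the 4-pyridyl member's.

From B3LYP/def2-SVP to B3LYP-D3(BJ)/def2-SVP, -7.5 kcal/mol is the shift of the 4-pyridyl member's reaction energy and -7.6 kcal/mol that of the cyanomethyl member's; with its sign, the difference is -1.0 kcal/mol before and -1.1 kcal/mol after the change, 0.1 kcal/mol apart.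

Within the class (824 counted pairs from 468 reactions), signs aside, the median is 5.6 kcal/mol for a reaction energy's shift and 0.5 kcal/mol for a difference's change, and 1.1 kcal/mol bounds the change in eight pairs out of ten; a lower member can be named at B3LYP/def2-SVP in 568 pairs: at B3LYP-D3(BJ)/def2-SVP the same member is lower in 499, the other in 1, and the call is too close in 68; this pair was itself counted.

If a further pair from the class is to be judged, the difference at B3LYP/def2-SVP is kept as the estimate at B3LYP-D3(BJ)/def2-SVP, with 1.1 kcal/mol either way covering eight cases out of ten; in 499 of the 568 ranked pairs the lower member stays the same; single reaction energies are shifted at least twice as much, 5.6 kcal/mol against 0.5 kcal/mol in the median; the counts compare one setting with the other and give no verdict on either level.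

Carried over unchanged, this pair's difference would be off by 0.1 kcal/mol, within the 1.1 kcal/mol allowed; and a ranking is possible at B3LYP-D3(BJ)/def2-SVP (the cyanomethyl member lower) but not at B3LYP/def2-SVP.

How often such an estimate holds was counted on some computed cases of the class; for further cases it may hold less often.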